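`COC(OC)[C@H:6]1[CH:8]=[C:5](OC)[C:7]1=O`

The reactant is a four-membered ring that carries a carbonyl group and one double bond. Its saturated carbon C6 bears a hydrogen and a dimethoxymethyl group, and it is bonded to the carbonyl carbon C7 and to the alkene carbon C8. The other alkene carbon, C5, bears a methoxy group and is bonded to C7. The reaction as drawn is `COC(OC)[C@H:6]1[CH:8]=[C:5](OC)[C:7]1=O>>COC(OC)/[CH:6]=[CH:8]/[C:5](OC)=[C:7]=O`. As drawn, from left to right, this step is an electrocyclic ring opening of a cyclobutenone to a vinylketene. The drawn structures show four changes of bonding: C7-C6 breaks, C8-C6 rises to a double bond, C5-C8 drops to a single bond and C7-C5 rises to a double bond. No bond forms. In the product, C7 is the central carbon of the ketene, the dimethoxymethyl group remains on C6 and the methoxy group remains on C5.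

The forecaster reasoned that opening the four-membered ring would release energy. It thought that turning a conjugated enone carbonyl into a ketene would pay back part of that gain. It expected the methoxy group on C5 to hold the reactant down a little. The forecaster pictured a long breaking bond at the saddle point with a developing pi system delocalised over C6, C8, C5 and C7, and it expected that delocalisation to ease the barrier. The forecaster concluded that the release would outweigh the lost conjugation, and it expected an exothermic reaction.

The height of the saddle point now needs a convention. In what follows, unless something else is named, an energy here is an electronic energy at ωB97M-V/def2-TZVP on geometries from B3LYP-D3(BJ)/def2-SVP in the gas phase, and a barrier is counted from the reactant at its lowest located minimum. For the ring opening, the calculation finds a barrier in electronic energy above the reactant at its lowest located minimum at ωB97M-V/def2-TZVP//B3LYP-D3(BJ)/def2-SVP in the gas phase that comes to 33.5 kcal/mol. On this height, the blind forecast of 28.0 kcal/mol for the barrier in electronic energy above the reactant at its lowest located minimum at ωB97M-V/def2-TZVP//B3LYP-D3(BJ)/def2-SVP in the gas phase was 5.5 kcal/mol too low.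

The next question is what other levels of theory make of the same geometries. With the saddle point and the minima on both sides kept as optimised at B3LYP-D3(BJ)/def2-SVP, the barrier in electronic energy above the reactant at its lowest located minimum in the gas phase comes to 29.3 kcal/mol at B3LYP-D3(BJ)/def2-SVP, 28.6 kcal/mol at B3LYP-D3(BJ)/6-31G(d), 33.6 kcal/mol at M06-2X/6-31G(d), 35.6 kcal/mol at ωB97X-D/def2-SVP and 33.5 kcal/mol at ωB97M-V/def2-TZVP. Each of these levels can then be set against the level of the geometries. Set against B3LYP-D3(BJ)/def2-SVP, B3LYP-D3(BJ)/6-31G(d)//B3LYP-D3(BJ)/def2-SVP moves the barrier, counted from the reactant at its lowest located minimum, by 0.7 kcal/mol, which counts as about the same, both in electronic energy in the gas phase. Set against B3LYP-D3(BJ)/def2-SVP, M06-2X/6-31G(d)//B3LYP-D3(BJ)/def2-SVP raises the barrier, counted from the reactant at its lowest located minimum, by 4.3 kcal/mol, both in electronic energy in the gas phase. Set against B3LYP-D3(BJ)/def2-SVP, ωB97X-D/def2-SVP//B3LYP-D3(BJ)/def2-SVP raises the barrier, counted from the reactant at its lowest located minimum, by 6.3 kcal/mol, both in electronic energy in the gas phase.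

The last variation concerns the surroundings of the molecule, with two solvents and two continuum models for each. Going from the gas phase to a conductor-like polarizable continuum model of acetonitrile at B3LYP-D3(BJ)/def2-SVP, in electronic energy, raises the barrier, counted from the reactant at its lowest located minimum, by 1.7 kcal/mol. With the other model of that solvent, going from the gas phase to the SMD (solvation model based on density) continuum model of acetonitrile at B3LYP-D3(BJ)/def2-SVP, in electronic energy, raises the barrier, counted from the reactant at its lowest located minimum, by 2.1 kcal/mol. The second solvent comes next. Going from the gas phase to a conductor-like polarizable continuum model of toluene at B3LYP-D3(BJ)/def2-SVP, in electronic energy, moves the barrier, counted from the reactant at its lowest located minimum, by 0.9 kcal/mol, which counts as about the same. With its other model, going from the gas phase to the SMD (solvation model based on density) continuum model of toluene at B3LYP-D3(BJ)/def2-SVP, in electronic energy, raises the barrier, counted from the reactant at its lowest located minimum, by 1.3 kcal/mol.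

Where the step leads is the remaining question. The path has a reaction energy in electronic energy between the minima at the two ends of the path at ωB97M-V/def2-TZVP//B3LYP-D3(BJ)/def2-SVP in the gas phase that comes to 11.6 kcal/mol. It also has a reaction energy in electronic energy between the minima at the two ends of the path at B3LYP-D3(BJ)/def2-SVP in the gas phase that comes to 9.9 kcal/mol. The two sides have a reaction energy in electronic energy between the separate, relaxed molecules of the two sides at ωB97M-V/def2-TZVP//B3LYP-D3(BJ)/def2-SVP in the gas phase that comes to 13.8 kcal/mol. The blind forecast of -5.0 kcal/mol for the reaction energy in electronic energy between the separate, relaxed molecules of the two sides at ωB97M-V/def2-TZVP//B3LYP-D3(BJ)/def2-SVP in the gas phase was 18.8 kcal/mol too low.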